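Student: What does it take to run `C[C:6]1=[C:9](C#N)[C:10](=[O:3])[C:7](=[O:1])[O:8]1>>C[C:6]([C:9](C#N)=[C:10]=[O:3])=[O:8].[C-:7]#[O+:1]`, and how does its transition state look?

Tutor: The forecaster thought of the ring with its two adjacent carbonyl groups as a weak host for C7. Let us read the drawing slowly, one atom at a time. The five-membered ring runs through O8, C6, C9, C10 and C7. C6 carries the methyl group, C9 carries the cyano group, C10 carries O3 and C7 carries O1. C6 and C9 share the double bond of the ring. Two bonds break in this step, O8-C7 and C7-C10, and both of them belong to C7. That carbon leaves with O1 as carbon monoxide. O8 stays on C6 and becomes a ketone oxygen, so O8-C6 rises to a double bond. C10 stays on C9 and becomes the central carbon of a ketene with O3, so C10-C9 rises to a double bond. C9-C6 drops to a single bond. As drawn, from left to right, this step is a loss of carbon monoxide from a furan-2,3-dione to an alpha-oxoketene.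

Now the barrier, still with the structures alone in hand. The forecaster reasoned that the cyano group on C9 would be conjugated with the developing ketene and would help stabilise the product. The forecaster judged that carbon monoxide would be a very good leaving fragment. It expected the triple bond of that fragment to be nearly formed at the transition state. From these thoughts the forecaster inferred a value for the free-energy barrier.

Your second question concerns the two bonds to C7. The forecaster reasoned that C7-C10 would be the weaker of the two and would stretch further at the transition state. It reasoned that the ester link would hold O8-C7 more tightly until the ketene had nearly formed. The forecaster guessed a length for each bond. Both bonds should be stretched and still far from broken at that point. The ketene and the ketone should be only partly developed there. The forecaster concluded that the transition state would be central.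

With that reasoning set out, we can turn to the computed path, and we take the energies ahead of the geometry. Unless something else is named, an energy here is a free energy (harmonic, 1 atm) at PBE0-D3(BJ)/def2-SVP on geometries from B3LYP-D3(BJ)/def2-SVP in the gas phase and a barrier is counted from the minimum at the reactant end of the path. On this path the step has a barrier that comes to 30.8 kcal/mol above the minimum at the reactant end of the path, in free energy (harmonic, 1 atm) at PBE0-D3(BJ)/def2-SVP//B3LYP-D3(BJ)/def2-SVP in the gas phase. The blind forecast of 27.0 kcal/mol for the barrier in free energy (harmonic, 1 atm) above the minimum at the reactant end of the path at PBE0-D3(BJ)/def2-SVP//B3LYP-D3(BJ)/def2-SVP in the gas phase came out 3.8 kcal/mol too low. The same path closes with a reaction energy of 20.3 kcal/mol between the minima at the two ends of the path, in free energy (harmonic, 1 atm) at PBE0-D3(BJ)/def2-SVP//B3LYP-D3(BJ)/def2-SVP in the gas phase. Between its two ends, the path has a single stage.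

Now to the geometry of the saddle point, beginning with the bond from C7 to the ring oxygen. This bond begins with an O8-C7 distance of 1.40 Å at the reactant end of the path and reaches an O8-C7 distance of 2.18 Å at the transition state. The forecast of 1.85 Å for O8-C7 came out 0.33 Å too short. The partner bond at C7 has a C7-C10 distance of 1.56 Å at the reactant end of the path and then a C7-C10 distance of 2.16 Å at the transition state. The forecast of 2.05 Å for C7-C10 came out 0.11 Å too short, which counts as a hit.

Lengths tell one part of the change, and bond orders tell another. By bond order is meant the Wiberg bond order in the IAO basis, by charge the IAO charge, at B3LYP-D3(BJ)/def2-SVP. The frame that remains has an O8-C6 bond order of 1.70 at the transition state, a C10-C9 bond order of 1.38 and a C9-C6 bond order of 1.08. The two carbonyl groups show a C7-O1 bond order of 2.44 and a C10-O3 bond order of 2.03.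

The charges come next. The carbon that leaves runs from 0.47 e on C7 at the reactant end of the path to 0.26 e on C7 at the transition state. The ring oxygen runs from -0.30 e on O8 at the reactant end of the path to -0.39 e on O8 at the transition state. The ketene carbon runs from 0.31 e on C10 at the reactant end of the path to 0.46 e on C10 at the transition state.

That leaves the two breaking bonds themselves. The bond order of O8-C7 at the transition state, 0.18, is smaller than that of C7-C10, 0.30. O8-C7 has covered 82% of the way to its product bond order at the transition state, and C7-C10 has covered 66% of the way to its product bond order. At the transition state, C7-C10 is less advanced than O8-C7. The forecaster's guess that C7-C10 would stretch further while O8-C7 stayed tighter does not hold. The two breaking bonds have made 74% of their change in bond order on average at the transition state, with a synchronicity of 0.89 at the transition state. The blind forecast that the transition state would be central does not hold: the saddle point is late. For steps of this kind the more reliable ωB97M-V/def2-TZVP puts the barrier about 7 kcal/mol lower than PBE0-D3(BJ)/def2-SVP does. For steps of this kind ωB97M-V/def2-TZVP puts the reaction energy about 15 kcal/mol lower than PBE0-D3(BJ)/def2-SVP does, which would make it about +5 kcal/mol in free energy for this step.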